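The question is how high the barrier of the step `n1n(nc(Cc2c3cc(ccc3n(C(c3ccc(cc3)Cl)=O)c2C)OC)[c:6]1[O-:9])C.c1c([CH2:2][Br:8])ccc(F)c1>>c1(c(Cc2nn(n[c:6]2[O:9][CH2:2]c2ccc(F)cc2)C)c2cc(OC)ccc2n1C(c1ccc(cc1)Cl)=O)C.[Br-:8]` lies, and how long O9-C2 and C2-Br8 are at its transition state.

The forecaster pictured O9 attacking C2 from the back side and displacing bromide. It reasoned that C2 should be open to attack with only hydrogens and the aryl ring on it. The forecaster expected the benzylic position to lower the barrier because the aromatic ring would conjugate with the partly empty orbital at C2. The para fluorine should have little net effect. It reasoned that the nucleophile would be weaker than a simple alkoxide because its charge would spread into the triazole ring. It argued that this should raise the barrier a little. The forecaster judged that these effects should balance into a single figure for the barrier. For the geometry, the forecaster reasoned that a strong carbon-oxygen bond and a very stable bromide should make the reaction clearly exothermic. It concluded that the transition state should be somewhat early to central and loose. The forecaster expected C2-Br8 to be stretched beyond its normal length, and it expected O9-C2 to be long compared with the product ether.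

What happens here is an SN2 attack on an alkyl halide by an aryloxide. On the left of the arrow stand the substrate, whose O9 carries the negative charge on C6 of the triazole ring, and the fluorobenzyl bromide, whose C2 carries Br8. As drawn, O9-C2 forms and C2-Br8 breaks.

Behind the geometries and energies stands OrbMol v2, a neural network potential. Energies are gas-phase electronic energy, measured from the two partners' complex, where nothing else is named. The calculation gives the step a barrier of 10.9 kcal/mol. The blind forecast of 11.0 kcal/mol for the barrier lay 0.1 kcal/mol too high. The barrier rests on a single initial conformer.

Now the geometry and the electrons of the transition state. GFN2-xTB gave charges and Wiberg bond orders. The bond from the oxygen to its ring, C6-O9, carries a C6-O9 bond order of 1.28 in the transition state. Turning to the two partners, the substrate has given up charge at the saddle point, and the fluorobenzyl bromide has taken up charge at the saddle point.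

The bond to bromine comes next, with a C2-Br8 bond order of 0.49 in the transition structure. In length, this bond shows C2-Br8 of length 1.99 Å at the reactant end of the path. The optimised saddle structure gives it a C2-Br8 distance of 2.43 Å at the transition state. The forecast of 2.33 Å for C2-Br8 ended up 0.10 Å too short.

The bond to oxygen remains, with an O9-C2 bond order of 0.28. Its length in the ether appears as an O9-C2 distance of 1.46 Å at the end of the path, set beside an O9-C2 distance of 2.09 Å at the saddle point. The forecast of 2.03 Å for O9-C2 lay 0.06 Å too short. The potential imitates ωB97M-V/def2-TZVPD.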